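`C[SiH2:1][C:4](CC#N)=[O:5]`

What happens to the silicon in this molecule, and how high is the climb?

Let us take it slowly and begin with the drawing. Si1 carries a methyl group and two hydrogens, and it is bonded to C4. C4 is the carbonyl carbon: it has a double bond to O5, and its third neighbour is a methylene group that carries a cyano group. The reaction as drawn is `C[SiH2:1][C:4](CC#N)=[O:5]>>C[SiH2:1][O:5][C:4]CC#N`. The step drawn here, read from left to right, is a 1,2-shift of silicon from carbon to oxygen in an acylsilane. Compare the two sides and you can see what must change. Si1-O5 forms, Si1-C4 breaks, and C4-O5 drops to a single bond. On the right, C4 is bonded to O5 and the methylene carbon alone.

Now, what could someone foresee from these structures, with no calculation at hand? The forecaster reasoned that the liking of silicon for oxygen would pay back much of the cost of losing Si1-C4. It expected the loss of the carbonyl double bond to weigh against that. The product should therefore lie well above the reactant, and the transition state should be late. The forecaster expected Si1-C4 to change before Si1-O5 because silicon would have to lift away from C4 before it could reach the oxygen. A single concerted motion should carry all of this, with one transition state and no intermediate. The forecaster also guessed a definite height for the barrier.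

Now we can walk along the path. To fix the terms, here the level is B3LYP-D3(BJ)/def2-SVP in the gas phase, energies are told in electronic energy and a barrier is measured from the minimum at the reactant end of the path, save where something else is named. For the bonds, charges are IAO charges and bond orders are Wiberg bond orders in the IAO basis.

Keep your eye on Si1 and its bonds to C4 and O5. 24% into the stretch of the path in which the bonds change, the electronic energy at B3LYP-D3(BJ)/def2-SVP in the gas phase stands at 37.5 kcal/mol above the minimum at the reactant end of the path; Si1-O5 is 1.99 Å long (bond order 0.27), Si1-C4 is 1.98 Å long (0.64).

Where does the transition state lie? The transition state lies at 39% of the stretch of the path in which the bonds change. On the position of that saddle point, the blind forecast that the transition state would be late does not hold: early or late is judged here by the bond orders: on average the two forming and breaking bonds have come 52% of their way at the transition state (early under 40%, late over 60%), which makes it central; the place on the way, in per cent of the stretch, is a second measure.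

How high is the climb? The calculation gives a barrier that comes to 32.0 kcal/mol above the minimum at the reactant end of the path, in electronic energy at ωB97M-V/def2-TZVP//B3LYP-D3(BJ)/def2-SVP in the gas phase. Beside that figure stands a barrier that comes to 38.8 kcal/mol above the minimum at the reactant end of the path, in electronic energy at B3LYP-D3(BJ)/def2-SVP in the gas phase. The blind forecast of 28.0 kcal/mol for the barrier in electronic energy above the minimum at the reactant end of the path at B3LYP-D3(BJ)/def2-SVP in the gas phase turned out 10.8 kcal/mol too low.

Two matters remain open to check. The blind forecast that Si1-C4 would change before Si1-O5 along the path stays open: the calculation does not settle it. As for the shape of the path, the forecast that the path would run in one stage holds: the path has a single stage.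

Then return to Si1, C4 and O5. 97% into the stretch of the path in which the bonds change, the electronic energy at B3LYP-D3(BJ)/def2-SVP in the gas phase stands at 34.3 kcal/mol above the minimum at the reactant end of the path; Si1-O5 is 1.77 Å long (bond order 0.62), Si1-C4 is 2.44 Å long (0.10). The step as a whole has a reaction energy that comes to 32.8 kcal/mol between the minima at the two ends of the path, in electronic energy at B3LYP-D3(BJ)/def2-SVP in the gas phase.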